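Both paths start from the same two structures: `COCc1ccc([C:5]#[N+:6][S-:9])cc1`, with its chain of C5, N6 and S9, and `Cl[C:1]#[CH:2]`, whose carbons are C1, bearing the chlorine, and C2, bearing the hydrogen. The drawn product of either path carries a five-membered ring with one nitrogen and one sulfur in it. What differs is which end of the chain meets which carbon of the alkyne. On the substituted carbon at carbon path, C5-C1 forms and S9-C2 forms, giving `COCc1ccc(-[c:5]2[n:6][s:9][cH:2][c:1]2Cl)cc1`, with the chlorine-bearing ring carbon joined to the ring carbon that carries the aryl group. On the substituted carbon at sulfur path, C5-C2 forms and S9-C1 forms, giving `COCc1ccc(-c2cc(Cl)sn2)cc1`, with the chlorine-bearing ring carbon joined to sulfur.

What has to be known before anything can be said about this fork? The drawings fix the atoms that must connect and stop there. How long are the new bonds at each transition state, and how far have they come? How high is each barrier? Can the two paths be told apart at all?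

A length alone leaves open how much of a bond exists, and a second measure has to stand beside it. Bond orders are Wiberg bond orders in the IAO basis, at B3LYP-D3(BJ)/def2-SVP.

Take the substituted carbon at carbon path. The optimised geometry has C5-C1 at 2.37 Å and S9-C2 at 2.66 Å at the transition state of the substituted carbon at carbon path. How much of each bond change has happened at that point? C5-C1 has made 17% of its change in bond order, and S9-C2 has made 21% of its change in bond order.

The same two questions go to the other path. The optimised geometry there has C5-C2 at 2.32 Å and S9-C1 at 2.75 Å at the transition state of the substituted carbon at sulfur path. C5-C2 has made 18% of its change in bond order, and S9-C1 has made 18% of its change in bond order.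

Geometries leave the energy open, and a barrier means nothing until its convention is stated. What follows is electronic energy at ωB97M-V/def2-TZVP on geometries from B3LYP-D3(BJ)/def2-SVP in the gas phase wherever nothing else is named, with each barrier counted from the separated molecules. Set side by side, the barrier in electronic energy above the separated molecules at ωB97M-V/def2-TZVP//B3LYP-D3(BJ)/def2-SVP in the gas phase on the substituted carbon at carbon path, 12.3 kcal/mol, and that on the substituted carbon at sulfur path, 12.3 kcal/mol, are about the same.

Is there any gap to speak of between those two values? In the calculation, the barrier in electronic energy above the separated molecules at ωB97M-V/def2-TZVP//B3LYP-D3(BJ)/def2-SVP in the gas phase of the substituted carbon at sulfur path and that of the substituted carbon at carbon path lie 0.0 kcal/mol apart, which counts as about the same. Can one path be named, then? The substituted carbon at carbon path and the substituted carbon at sulfur path lie too close to name a winner.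

What remains to ask concerns the transition states themselves. Where do they stand along their paths? The transition state is early in both paths. Which new bond has come further on each path? At the transition state of the substituted carbon at carbon path, S9-C2 and C5-C1 are about equally far along, and C5-C2 and S9-C1 are about equally far along at the transition state of the substituted carbon at sulfur path.

The two ring products carry the chlorine at different positions. How do the two sides of each reaction compare in energy? The reaction energy in electronic energy between the separate, relaxed molecules of the two sides at ωB97M-V/def2-TZVP//B3LYP-D3(BJ)/def2-SVP in the gas phase on the substituted carbon at carbon path, -90.2 kcal/mol, and that on the substituted carbon at sulfur path, -90.3 kcal/mol, are about the same.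

One check is left: what do the two barriers look like with the method that produced the geometries? For that method, the barrier in electronic energy above the separated molecules at B3LYP-D3(BJ)/def2-SVP in the gas phase on the substituted carbon at carbon path, 8.5 kcal/mol, and that on the substituted carbon at sulfur path, 8.6 kcal/mol, are about the same.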